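`CN(C)C(=O)C[C:8](C)([CH3:4])[N+:3](=[O:6])[O-:5]`

A: C8 carries four groups: the nitro group through N3, two methyl groups, and a methylene that leads on to the dimethylamide group. C4 is the carbon of one of those methyl groups, and H4 is one of its hydrogens. On N3, O6 is drawn with a double bond and O5 with a single bond and the negative charge, while N3 itself bears the positive charge.

B: Let us see the step as drawn, with its labels.

A: Here it is: `CN(C)C(=O)C[C:8](C)([CH3:4])[N+:3](=[O:6])[O-:5]>>CN(C)C(=O)C[C:8](C)=[CH2:4].[N:3](=[O:6])[OH:5]`

A: The step drawn here, read from left to right, is a five-centre loss of nitrous acid from a nitroalkane.

B: Which of these groups take part in the drawn change?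

A: The nitro group and the C4 methyl group do. The dimethylamide group, its methylene and the other methyl group appear unchanged on both sides.

B: Which bonds must change, then?

A: One bond forms and two break: H4-O5 forms, H4-C4 breaks and C8-N3 breaks. The drawn bonds run through H4, C4, C8, N3 and O5. C4-C8 rises to a double bond in `[CH2:4]=[C:8](C)CC(=O)N(C)C`. In `[O:6]=[N:3][OH:5]`, the former H4 sits on O5, and N3 keeps O6 as its double-bonded partner.

B: What do the energies and bond orders on this path refer to?

A: Unless something else is named, an energy here is an electronic energy at B3LYP-D3(BJ)/def2-SVP in the gas phase and a barrier is counted from the minimum at the reactant end of the path. In addition, by bond order is meant the Wiberg bond order in the IAO basis.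

B: Where do H4-O5, H4-C4 and C8-N3 stand at the middle of the stretch in which the bonds change?

A: 50% into the stretch of the path in which the bonds change, the electronic energy at B3LYP-D3(BJ)/def2-SVP in the gas phase stands at 28.7 kcal/mol above the minimum at the reactant end of the path; H4-O5 is 1.83 Å long (bond order 0.07), H4-C4 is 1.11 Å long (0.85), C8-N3 is 2.16 Å long (0.44).

B: And where does the transition state lie?

A: The transition state lies at 79% of the stretch of the path in which the bonds change.

B: How high is that saddle point?

A: The climb comes out as a 41.9 kcal/mol barrier at B3LYP-D3(BJ)/def2-SVP in the gas phase, in electronic energy, above the minimum at the reactant end of the path. Right beside it stands a 45.3 kcal/mol barrier at ωB97M-V/def2-TZVP//B3LYP-D3(BJ)/def2-SVP in the gas phase, in electronic energy, above the minimum at the reactant end of the path.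

B: How far have the three bonds come at that point, taken as an average?

A: Early or late is judged here by the bond orders: on average the three forming and breaking bonds have come 62% of their way at the transition state (early under 40%, late over 60%), which makes it late; the place on the way, in per cent of the stretch, is a second measure.

B: Do H4-C4 and H4-O5 change together or one after the other?

A: Along the path H4-C4 and H4-O5 change together.

B: And how does C8-N3 compare with H4-O5 at the transition state?

A: At the transition state, H4-O5 is less advanced than C8-N3.

B: And with H4-C4?

A: At the transition state, H4-C4 is less advanced than C8-N3. As for its overall shape, the path runs in one stage.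

B: Where do H4, C4 and O5 stand further on, and what has become of C8-N3?

A: 97% into the stretch of the path in which the bonds change, the electronic energy at B3LYP-D3(BJ)/def2-SVP in the gas phase stands at 31.1 kcal/mol above the minimum at the reactant end of the path; H4-O5 is 1.00 Å long (bond order 0.73), H4-C4 is 1.79 Å long (0.09), C8-N3 is 2.45 Å long (0.03). The path goes on beyond the point at 97% of that stretch: the energy there is still 11.7 kcal/mol above the minimum at the product end of the path. For the step as drawn, the calculation gives a reaction energy of 19.4 kcal/mol at B3LYP-D3(BJ)/def2-SVP in the gas phase, in electronic energy, between the minima at the two ends of the path.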